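`COC(=O)[N-:1][N+:7](C)=[CH2:3].CC(C)[C:4]#[CH:6]>>COC(=O)[N:1]1[N:7](C)[CH2:3][C:4](C(C)C)=[CH:6]1`

`COC(=O)[N-:1][N+:7](C)=[CH2:3].COC[C:4]#[CH:6]>>COC[C:4]1=[CH:6][N:1](C(=O)OC)[N:7](C)[CH2:3]1`

The two reactions shown share their class: either one, taken from left to right as drawn, is a 1,3-dipolar cycloaddition of an azomethine imine to an alkyne.

The single change between the two structures is the group on C4: an isopropyl group in the isopropyl member, a methoxymethyl group in the methoxymethyl member. The left-hand side of each reaction holds two molecules. One is the same azomethine imine in both members, with a formal negative charge on N1, which carries the methoxycarbonyl group, and a formal positive charge on N7, which carries a methyl group and is doubly bonded to the methylene carbon C3. The other is a terminal alkyne, with hydrogen on C6 and the varied group on C4. The right-hand side is one neutral molecule with a five-membered ring. The ring runs from N1 through N7, C3, C4 and C6 back to N1. In both members, C3-C4 forms and N1-C6 forms. C3-N7 drops to a single bond, and C4-C6, a triple bond on the left, is a double bond on the right. The varied group stands directly on C4, an atom whose bonds change: on an alkyne carbon on the left, on a ring carbon on the right. The oxygen of the methoxymethyl group lies two bonds from C4.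

Structures are not part of the comparison: reactants and products are those of B3LYP-D3(BJ)/def2-SVP, and so are the harmonic frequencies; either member's reaction energy is a difference between the separate, relaxed molecules of the two sides: right-hand side less left-hand side; the level B3LYP-D3(BJ)/def2-SVP and the gas phase are common to the four reaction energies; lower means further towards the negative; at 1.0 kcal/mol or less apart, two reaction energies are too close to call; free energy is meant at 298.15 K, with each molecule as an ideal gas at 1 atm; where two molecules become one, the free motion of two is traded for vibration in one, and the entropy so lost puts the reaction energy in free energy above the electronic one.

For the reaction energy in electronic energy the calculation returns -67.9 kcal/mol for the isopropyl member and -70.8 kcal/mol for the methoxymethyl member, so that the methoxymethyl member lies 2.9 kcal/mol lower.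

Taken in free energy, the reaction energy is -50.1 kcal/mol in the isopropyl member's case and -53.1 kcal/mol in the methoxymethyl member's, so that the methoxymethyl member lies 3.0 kcal/mol lower.

The methoxymethyl member's reaction energy less the isopropyl member's equals the energy of an exchange on paper, in which the methoxymethyl member's reaction runs forwards and the isopropyl member's backwards.

The step from electronic energy to free energy changes the reaction energy of the isopropyl member by +17.8 kcal/mol and that of the methoxymethyl member by +17.7 kcal/mol; that takes the difference from -2.9 kcal/mol to -3.0 kcal/mol: a change of 0.1 kcal/mol.

Within the class (263 counted pairs from 257 reactions), this change of the kind of energy shifts a reaction energy by 18.0 kcal/mol and the difference within a pair by 0.5 kcal/mol, median sizes; in eight pairs out of ten the difference changes by at most 1.0 kcal/mol; a lower member can be named in electronic energy in 197 pairs: in free energy the same member is lower in 194, the other in none, and the call is too close in 3; this pair was itself counted for the class.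

Given a further pair from this class, the difference in electronic energy is kept as the estimate in free energy, with 1.0 kcal/mol either way covering eight cases out of ten; the lower member stays the lower in 194 of 197 pairs that can be ranked; single reaction energies are shifted at least twice as much, 18.0 kcal/mol against 0.5 kcal/mol in the median; the accuracy of the harmonic treatment is not what these counts test.

The rule, applied to this pair, misses by 0.1 kcal/mol, within the 1.0 kcal/mol allowed; the methoxymethyl member stays the lower member, in electronic energy and in free energy.

How often such an estimate holds was counted on some computed cases of the class; for further cases it may hold less often.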